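Let us begin with what the forecaster could see, and what not. It had the drawn structures, the list of bonds that change, and the questions to be answered; it had no number from any calculation. You have the same drawing before you now: `C[C@H:5](NC=O)[CH2:8][OH:1]>>C[C:5](N[CH+][O-])=[CH2:8].[OH2:1]`.

What do the structures say? In the reactant `C[C@@H:5]([CH2:8][OH:1])NC=O`, C5 bears a methyl group, the nitrogen of the formamide group, the hydrogen H5 and the methylene carbon C8. C8 bears the hydroxyl oxygen O1. Between reactant and products, C5-H5 breaks. C8-O1 breaks as well. O1-H5 forms, so water appears on the product side, next to a molecule in which C5-C8 rises to a double bond and the formyl C=O is drawn as a charge-separated single bond, a resonance form of the same amide group. The reacting atoms C5, H5, O1 and C8 make a ring of four atoms at the transition state.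

How did the forecaster get from there to a barrier? The forecaster reasoned that a four-membered ring of this kind gives poor orbital overlap, and it expected a costly step on that ground. It thought that the hydrogen would have to move across a short bridge as something close to a proton. The forecaster argued that the methyl group and the nitrogen on C5 would stabilise the emerging alkene. It expected some negative character to develop on C5, which the amide nitrogen should help to carry. It expected cationic character on C8, a primary carbon that was thought to support it poorly. The forecaster concluded that the barrier should lie slightly below that of an unsubstituted primary alcohol.

And the look of the transition state? The forecaster assumed that water and alkene would lie above the alcohol in energy, so the transition state should resemble the products. It therefore expected the carbon-oxygen bond to be stretched well beyond its normal length. It expected C5-H5 to be considerably elongated too.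

Now to the calculation.

The data set of Grambow, Pattanaik and Green gives the saddle point and the energies at ωB97X-D3/def2-TZVP: electronic energies in the gas phase, each side as the set optimised it, the molecules of a side together as one complex. Ours, at B3LYP-D3(BJ)/def2-SVP on the set's geometries, are the bond orders (Wiberg, IAO basis), the IAO charges and any energy named at that level. The set checked that the motion of the imaginary mode fits the bonds that change, and it reports no path followed down from the saddle point.

What does the ring of four look like at the saddle point? The calculation gives O1-H5 at 1.09 Å and C5-H5 at 1.72 Å and C8-O1 at 1.54 Å at the transition state. For comparison, the calculation gives a C5-H5 distance of 1.10 Å in the reactant and a C8-O1 distance of 1.40 Å. On how far each bond has come: C5-H5 has made 70% of its change in bond order at the transition state, and C8-O1 has made 22% of its change in bond order. For the new bond to oxygen, O1-H5 has made 64% of its change in bond order. For the whole set, on average the three forming and breaking bonds stand at 52% of their change in bond order. What about the charges that the forecaster spoke of? On the carbon that gives up its hydrogen the calculation gives -0.01 e on C5 in the reactant and -0.23 e on C5 at the transition state. On the methylene carbon it gives -0.03 e on C8 in the reactant and -0.07 e on C8 at the transition state. By these charges, the guess of cationic character on C8 does not hold.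

How high is the step? The calculation gives a barrier of 70.0 kcal/mol above the reactant. Between the two sides it gives a reaction energy that comes to 9.0 kcal/mol. For the way back it gives a reverse barrier of 61.0 kcal/mol above the products' complex.

Now you can go through the items one by one. On the height: the blind forecast of 66.0 kcal/mol for the barrier came out 4.0 kcal/mol too low. On the bond from carbon to hydrogen: the blind forecast of 1.36 Å for C5-H5 at the transition state came out 0.36 Å too short. On the bond from carbon to oxygen: the forecast of 2.00 Å for C8-O1 came out 0.46 Å too long. On the position of the saddle point: the blind forecast that the transition state would be late does not hold: the saddle point is central.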